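Look at what has to break and what has to be made in `C[C@@H:7]1[CH:1]=[C:6](c2ccccn2)[CH2:4][C:3](=O)[O:5]1>>C/[CH:7]=[CH:1]\[C:6](c1ccccn1)=[CH2:4].O=[C:3]=[O:5]`. C4-C3 and C7-O5 break, and both belong to the drawn six-membered ring, which holds C7, C1, C6, C4, C3 and O5. No bond appears between atoms that start out unbonded: the other four changes all fall on bonds already present. C4-C6 rises to a double bond, and C1-C7 rises to a double bond. C6-C1 drops to a single bond. O5-C3 rises to a double bond, and C3 leaves with its two oxygens as carbon dioxide. The four carbons C4, C6, C1 and C7 stay behind as the chain of the diene, with the pyridine ring still on C6 and the methyl group still on C7. As drawn, from left to right, this step is a retro-hetero-Diels-Alder loss of carbon dioxide from a 3,6-dihydro-2-pyranone to a diene.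

A chemist planning this loss of carbon dioxide wants a figure for the climb to the saddle point, and wants to know how much of that figure belongs to the method of calculation. The saddle point and the minima on both sides were optimised at B3LYP-D3(BJ)/def2-SVP, and each further level is a single-point energy on those optimised structures. How high is the barrier at each level? How do the two sides of the equation stand? Barriers are counted from the reactant at its lowest located minimum; unless something else is named they are given in electronic energy, in the gas phase, at B3LYP-D3(BJ)/def2-SVP. The calculation gives a barrier of 42.0 kcal/mol in electronic energy above the reactant at its lowest located minimum at B3LYP-D3(BJ)/def2-SVP in the gas phase. Next in line stands a barrier of 38.8 kcal/mol in electronic energy above the reactant at its lowest located minimum at B3LYP-D3(BJ)/def2-TZVP//B3LYP-D3(BJ)/def2-SVP in the gas phase. The third level brings a barrier of 49.8 kcal/mol in electronic energy above the reactant at its lowest located minimum at ωB97X-D/def2-SVP//B3LYP-D3(BJ)/def2-SVP in the gas phase. The fourth level brings a barrier of 46.7 kcal/mol in electronic energy above the reactant at its lowest located minimum at ωB97X-D/def2-TZVP//B3LYP-D3(BJ)/def2-SVP in the gas phase.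

Now the reaction itself, with the ring on one side and the diene and carbon dioxide on the other. The same sequence of levels opens with a reaction energy of 9.0 kcal/mol in electronic energy between the separate, relaxed molecules of the two sides at B3LYP-D3(BJ)/def2-SVP in the gas phase. Then comes a reaction energy of 2.6 kcal/mol in electronic energy between the separate, relaxed molecules of the two sides at B3LYP-D3(BJ)/def2-TZVP//B3LYP-D3(BJ)/def2-SVP in the gas phase. The third level has a reaction energy of 12.0 kcal/mol in electronic energy between the separate, relaxed molecules of the two sides at ωB97X-D/def2-SVP//B3LYP-D3(BJ)/def2-SVP in the gas phase. The fourth has a reaction energy of 5.9 kcal/mol in electronic energy between the separate, relaxed molecules of the two sides at ωB97X-D/def2-TZVP//B3LYP-D3(BJ)/def2-SVP in the gas phase.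

Back to the saddle point: how far does each level lie from the level of the geometry? Taking the levels in the same sequence, in electronic energy in the gas phase, the change from B3LYP-D3(BJ)/def2-SVP to B3LYP-D3(BJ)/def2-TZVP//B3LYP-D3(BJ)/def2-SVP lowers the barrier, counted from the reactant at its lowest located minimum, by 3.2 kcal/mol. Next, in electronic energy in the gas phase, the change from B3LYP-D3(BJ)/def2-SVP to ωB97X-D/def2-SVP//B3LYP-D3(BJ)/def2-SVP raises the barrier, counted from the reactant at its lowest located minimum, by 7.8 kcal/mol. Finally, in electronic energy in the gas phase, the change from B3LYP-D3(BJ)/def2-SVP to ωB97X-D/def2-TZVP//B3LYP-D3(BJ)/def2-SVP raises the barrier, counted from the reactant at its lowest located minimum, by 4.7 kcal/mol.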